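Student: In `C[O:4][C@H:2]1CO[C@H:9]1C>>C[O+:4]=[C-:2]CO[CH2:9]C`, which bonds change, and what does the barrier of this step come to?

Tutor: Start with the bonds, by their labels: C9-H2 forms, C2-H2 breaks, C2-C9 breaks, and O4-C2 rises to a double bond. The bonds that change in this step: a carbon-hydrogen bond forms, a carbon-carbon bond breaks, a carbon-hydrogen bond breaks and a carbon-oxygen single bond becomes a double bond; the members of its class, steps that start from one molecule, drawn from two public data sets and recomputed here, share this pattern. Of a structure only the changing bonds, and which of them have an atom in common, decide on membership; 10 non-hydrogen atoms is the largest member's size.

The reactant is a single molecule built on a four-membered ring, an oxetane, whose ring atoms are C2, C9, the ring oxygen and a methylene carbon. C2 carries H2 and a methoxy group, whose oxygen is O4, and it is bonded to the methylene carbon and to C9. C9 carries the ring oxygen, a methyl group and one hydrogen besides its bond to C2. Both C2 and C9 are drawn as stereocentres. H2 is bonded to C2 in the reactant and to C9 in the product. C2-C9 is a ring bond, and when it breaks the four-membered ring opens to a chain. At the saddle point three of the four named atoms form a ring, and the fourth lies outside it. In the product C9 bears two hydrogens, the former H2 among them, and with its methyl group makes an ethyl group on the former ring oxygen. C2 has lost its hydrogen and is drawn with a formal negative charge, O4 with a formal positive one.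

One level throughout, B3LYP-D3(BJ)/def2-SVP, geometries and harmonic frequencies included; 298.15 K, an ideal gas at 1 atm; in this class one molecule passes through the saddle point; each barrier is taken from the minimum at the reactant end of the path. To reach a free energy of activation the electronic barrier is corrected for zero-point energy, for thermal enthalpy and, through minus the temperature times its change, for entropy. This step's barrier: 68.9 kcal/mol in electronic energy, 64.8 kcal/mol in free energy; the correction is -4.1 kcal/mol. Taken alone the entropy term amounts to -0.4 kcal/mol; with one molecule, translation is kept and rotation nearly so, and what changes is vibration. -4.2 kcal/mol is the median correction over 199 of the class's steps, and -6.1 kcal/mol to -3.2 kcal/mol holds four in five of them; the step told here lies inside that range. A margin of 1.9 kcal/mol around the electronic barrier less 4.2 kcal/mol took in at least four in five of these steps: keep it for a further step. 68.9 kcal/mol less 4.2 kcal/mol leaves 64.7 kcal/mol; computed: 64.8 kcal/mol; the gap, 0.1 kcal/mol, lies inside the margin.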